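Look at the reactant `N/[CH:4]=[C:9](\N)C[N:2]=[O:1]` and read off what sits where. C4 and C9 are joined by a double bond. Each of the two carbons carries an amino group. C9 also carries a methylene group, and that methylene is bonded to N2, the nitrogen of a nitroso group whose oxygen is O1. Now the product, `N[CH:4]1[O:1][N:2]2C[C:9]21N`. What has to happen? C9-N2 forms, and with the methylene carbon it closes a ring of three atoms. C4-O1 forms, and a ring of four atoms closes. The two rings share one edge. C9-C4 drops to a single bond, and N2-O1 drops to a single bond as well.

What would you say with nothing but these drawings? A forecaster tried exactly that. The forecaster reasoned that the nitroso nitrogen is the electrophilic end of its group and that the alkene carbons are nucleophilic. It reasoned that the short tether already keeps N2 within reach of C9, so that C9-N2 should change earlier. The oxygen was expected to swing round to C4 only afterwards, over the longer way. The forecaster pictured a single transition state on a path that would run in two stages. It thought the doubly ring-closed product should be costly to make, so the transition state was expected to be late. On the same reasoning the barrier should be large.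

Now walk along the computed path with me. Two conventions come in here, and you need them only once. For the energies, the level is B3LYP-D3(BJ)/def2-SVP in the gas phase and the energies are given in electronic energy, unless something else is named; a barrier is counted from the minimum at the reactant end of the path. For the bonds, by bond order is meant the Wiberg bond order in the IAO basis.

Where is the top of the path, and where do the two new bonds stand there? Keep your eye on both contacts at once: 50% into the stretch of the path in which the bonds change, the electronic energy at B3LYP-D3(BJ)/def2-SVP in the gas phase stands at 52.8 kcal/mol above the minimum at the reactant end of the path; C9-N2 is 1.48 Å long (bond order 0.88), C4-O1 is 2.33 Å long (0.18). On the location of this saddle point: the blind forecast that the transition state would be late does not hold: judged by how far the bond changes have come, the transition state is central. How high is it? The path's own level yields a barrier in electronic energy above the minimum at the reactant end of the path at B3LYP-D3(BJ)/def2-SVP in the gas phase that comes to 52.8 kcal/mol. A single-point energy on the same geometries yields a barrier in electronic energy above the minimum at the reactant end of the path at ωB97M-V/def2-TZVP//B3LYP-D3(BJ)/def2-SVP in the gas phase that comes to 49.3 kcal/mol. As to the height, the blind forecast of 38.0 kcal/mol for the barrier in electronic energy above the minimum at the reactant end of the path at B3LYP-D3(BJ)/def2-SVP in the gas phase was 14.8 kcal/mol too low.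

Beyond the top, the contact to watch is the one between oxygen and carbon. Go to the product end of the stretch and look at both bonds again: 98% into the stretch of the path in which the bonds change, the electronic energy at B3LYP-D3(BJ)/def2-SVP in the gas phase stands at 25.4 kcal/mol above the minimum at the reactant end of the path; C9-N2 is 1.45 Å long (bond order 0.95), C4-O1 is 1.64 Å long (0.75).

Do the two bonds change as a pair or in sequence? The blind forecast that C9-N2 would change before C4-O1 along the path holds: along the path C9-N2 changes before C4-O1. And what of the overall form of the path? The forecast that the path would run in two stages does not hold: the path has a single stage.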